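`F[C:3]([CH:6]=[CH2:1])=[CH2:8].CC/[CH:9]=[N:7]/C`

What does exchanging one group on C9 of an imine do to its cycloaddition with a fluorinated diene, at the transition state as well as in the barrier?

The structures have to come before any answer. The ethyl member is drawn as `F[C:3]([CH:6]=[CH2:1])=[CH2:8].CC/[CH:9]=[N:7]/C>>CC[C@@H:9]1[CH2:1][CH:6]=[C:3](F)[CH2:8][N:7]1C`. The 1,3-dioxolan-2-yl member is drawn as `F[C:3]([CH:6]=[CH2:1])=[CH2:8].C/[N:7]=[CH:9]/C1OCCO1>>C[N:7]1[CH2:8][C:3](F)=[CH:6][CH2:1][C@H:9]1C1OCCO1`. The diene is the same in both, with fluorine on C3, and N7 carries a methyl group in both. Two bonds form, C1-C9 and C8-N7, and a six-membered ring closes. In the drawn products C6-C3 rises to a double bond, C1-C6 drops to a single bond, C3-C8 drops to a single bond and C9-N7 drops to a single bond.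

Where exactly is the change? It sits on C9 itself, an atom that gains a bond. Both groups are attached to C9 through a carbon atom. In the 1,3-dioxolan-2-yl group, that carbon also bears the two oxygen atoms of a five-membered ring.

This leaves several things to establish. Does the barrier respond to the exchange, and in which direction? Does the response reach the bond at C9 alone, or N7 as well? Do the two new bonds keep the same relation to each other? Where does each reaction end?

Any comparison of energies needs a stated basis: here the level is ωB97M-V/def2-TZVP//B3LYP-D3(BJ)/def2-SVP in the gas phase, energies are told in electronic energy and a barrier is measured from the separated molecules, save where something else is named. With that fixed, the barrier can be taken up. Going from the 1,3-dioxolan-2-yl member to the ethyl member raises the barrier in electronic energy above the separated molecules at ωB97M-V/def2-TZVP//B3LYP-D3(BJ)/def2-SVP in the gas phase by 3.8 kcal/mol, from 23.1 kcal/mol to 26.9 kcal/mol.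

A barrier is one number, and the saddle point behind it has bonds to inspect. The group stands on C9. The bond to ask about is C1-C9, and then C8-N7. Any talk of how far a bond has come needs a definition: the bond orders are of Wiberg's kind, in the IAO basis, at B3LYP-D3(BJ)/def2-SVP. Where on the path do these saddle points lie? In the calculation, the transition state is early in both members. And how far has each new bond come in each member? For these bonds, the two members are about the same in the mean share of their change in bond order that the two forming bonds have made, the share of its change in bond order that C1-C9 has made and the share of its change in bond order that C8-N7 has made, all at the transition state.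

What remains to be checked is how evenly the two bonds change. Here the computed structures give the synchronicity at the transition state of the ethyl member, 0.82, is smaller than that at the transition state of the 1,3-dioxolan-2-yl member, 0.92.

And the end of the step, with the new ring closed? The relaxed products give this comparison: the reaction energy in electronic energy between the separate, relaxed molecules of the two sides at ωB97M-V/def2-TZVP//B3LYP-D3(BJ)/def2-SVP in the gas phase for the ethyl member, -31.7 kcal/mol, is higher than that for the 1,3-dioxolan-2-yl member, -34.8 kcal/mol.

How far does the effect on the barrier hang on the level of theory? In the calculation, the barrier in electronic energy above the separated molecules at B3LYP-D3(BJ)/def2-SVP in the gas phase for the 1,3-dioxolan-2-yl member, 14.8 kcal/mol, is lower than that for the ethyl member, 21.0 kcal/mol.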